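Six atoms make up the ring in which the bonds change, and the reaction as drawn names them: `C/[CH:5]=[CH:8]/[CH:6]=[CH2:2].COC[CH:4]=[S:7]>>COC[C@@H:4]1[C@@H:5](C)[CH:8]=[CH:6][CH2:2][S:7]1`.

What do the two molecules bring to that ring? The diene `[CH2:2]=[CH:6]/[CH:8]=[CH:5]/C` brings C5, C8, C6 and C2, with a methyl group on C5 and a methylene end at C2. The thiocarbonyl compound `COC[CH:4]=[S:7]` brings C4 and S7, with the methoxymethyl group on C4.

What happens to the bonds of the ring? Two bonds form: C5-C4 is a new bond, and C2-S7 is a new bond. C4-S7 drops to a single bond. So do C5-C8 and C6-C2. C8-C6 rises to a double bond. The step drawn here, read from left to right, is a hetero-Diels-Alder reaction of a diene with a thiocarbonyl compound. The saddle point on this path is exo, with methoxymethyl as the reference group.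

That saddle point is one structure, yet its height can be quoted in several ways. How high does it stand above the two molecules? How does that height move when the energy method changes on the same geometries? How does it move when a continuum surrounds the molecules? And where does the step end?

The height comes first, and it needs a convention: the level is ωB97M-V/def2-TZVP//B3LYP-D3(BJ)/def2-SVP in the gas phase, the energies are given in electronic energy and a barrier is counted from the separated molecules, unless something else is named. The step then has a barrier of 10.7 kcal/mol at ωB97M-V/def2-TZVP//B3LYP-D3(BJ)/def2-SVP in the gas phase, in electronic energy, above the separated molecules.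

Now the energy method. Here the structures stay as they are, and only the method that prices them changes. Side by side, the barrier in electronic energy above the separated molecules in the gas phase, always with the saddle point and the minima on both sides as optimised at B3LYP-D3(BJ)/def2-SVP, comes to 3.7 kcal/mol at B3LYP-D3(BJ)/def2-SVP, 8.0 kcal/mol at M06-2X/6-311+G(d,p), 6.6 kcal/mol at M06-2X/6-31G(d) and 10.7 kcal/mol at ωB97M-V/def2-TZVP.

How far does each of the two remaining methods stand from the level of the geometries? Taking them in turn, from B3LYP-D3(BJ)/def2-SVP to M06-2X/6-31G(d)//B3LYP-D3(BJ)/def2-SVP the barrier, counted from the separated molecules, rises by 2.9 kcal/mol; both barriers are in electronic energy in the gas phase. Next, from B3LYP-D3(BJ)/def2-SVP to M06-2X/6-311+G(d,p)//B3LYP-D3(BJ)/def2-SVP the barrier, counted from the separated molecules, rises by 4.3 kcal/mol; both barriers are in electronic energy in the gas phase.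

What does a surrounding continuum do to the barrier? The calculation has three treatments of it. In the opening treatment, at B3LYP-D3(BJ)/def2-SVP, in electronic energy, a conductor-like polarizable continuum model of acetonitrile in place of the gas phase moves the barrier, counted from the separated molecules, by 0.6 kcal/mol: the two values count as about the same. In the next, at B3LYP-D3(BJ)/def2-SVP, in electronic energy, a conductor-like polarizable continuum model of toluene in place of the gas phase moves the barrier, counted from the separated molecules, by 0.4 kcal/mol: the two values count as about the same. In the remaining one, at B3LYP-D3(BJ)/def2-SVP, in electronic energy, the SMD (solvation model based on density) continuum model of toluene in place of the gas phase raises the barrier, counted from the separated molecules, by 1.1 kcal/mol.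

Where does the step lead? It ends in the ring `COC[C@H:4]1[S:7][CH2:2][CH:6]=[CH:8][C@@H:5]1C`, where S7 links C4 to C2 and the double bond lies between C8 and C6. The step has a reaction energy of -37.8 kcal/mol at ωB97M-V/def2-TZVP//B3LYP-D3(BJ)/def2-SVP in the gas phase, in electronic energy, between the minima at the two ends of the path. The same path has a reaction energy of -33.3 kcal/mol at B3LYP-D3(BJ)/def2-SVP in the gas phase, in electronic energy, between the minima at the two ends of the path.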